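Student: If I swap the methyl group on the nitrogen for an amino group, what does that do to the barrier for putting carbon monoxide between the carbon and the nitrogen?

Let us begin with the drawings. The methyl member is `[C-:7]#[O+:1].C=[C:2](C#N)[NH:4]C>>C=[C:2](C#N)[C:7](=[O:1])[NH:4]C`, and the amino member is `[C-:7]#[O+:1].C=[C:2](C#N)[NH:4]N>>C=[C:2](C#N)[C:7](=[O:1])[NH:4]N`. In both reactants C2 carries a methylene end by a double bond, a cyano group, and N4. N4 carries one hydrogen and the group that varies. That group therefore sits directly on a reacting atom, and one atom away from C2. Set the reactant side beside the product: C7-C2 forms, N4-C7 forms, and N4-C2 breaks, and C7 then stands between the two atoms that were bonded in the reactant. At the saddle point C7, C2 and N4 form a ring of three atoms, with O1 outside it.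

What would one expect from the structures alone? A forecaster reasoned that the methyl group would push electron density onto N4 and strengthen the sharing of the nitrogen lone pair with the double bond. It reasoned that this sharing would make the bond to be broken firmer and would leave C2 a poorer target for the lone pair of C7. For the amino group the forecaster argued that the second nitrogen would withdraw from N4 through the single bonds, and that the lone pair would then be shared less with the double bond. It thought that the neighbouring lone pair would keep N4 a capable donor toward C7. The forecaster expected the amino member to have the lower barrier, and it expected the margin to be modest because the group would sit one atom away from the reacting carbon.

A word on the energies: what follows is electronic energy at B3LYP-D3/TZVP in the gas phase wherever nothing else is named, with each barrier counted from the separate reactants, each as the data set optimised it on its own. The energies are the RGD1 data set's own, at B3LYP-D3/TZVP; the set assigned each saddle point to its reaction with a trained classifier and reports no path followed from any of them at a DFT level; bond orders and charges are ours, at B3LYP-D3(BJ)/def2-SVP on the data set's geometries. Which member, then: the blind forecast that the amino member would have the lower barrier holds: the barrier in electronic energy at B3LYP-D3/TZVP in the gas phase (above the separate reactants, each as the data set optimised it on its own) for the amino member, 72.6 kcal/mol, is lower than that for the methyl member, 78.4 kcal/mol. As for the size of the gap, the blind forecast of 2.0 kcal/mol for the gap by which the amino member would lie below the other, both barriers taken in electronic energy at B3LYP-D3/TZVP in the gas phase (above the separate reactants, each as the data set optimised it on its own), came out 3.8 kcal/mol too small. Said directly, the barrier in electronic energy at B3LYP-D3/TZVP in the gas phase (above the separate reactants, each as the data set optimised it on its own) of the amino member lies 5.8 kcal/mol below that of the methyl member.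

Now the two saddle points. The transition state is central in both members. The group stands on N4. The bond to ask about is N4-C2, the one that breaks. In the optimised structures N4-C2 at the transition state of the methyl member, 1.70 Å, is shorter than that bond at the transition state of the amino member, 1.78 Å. The other bond at N4 is the new one to C7, and there N4-C7 at the transition state of the methyl member, 1.61 Å, is shorter than that bond at the transition state of the amino member, 1.70 Å. Within each member the two bonds at nitrogen can be set side by side: N4-C7 at the transition state of the methyl member, 1.61 Å, is shorter than N4-C2, 1.70 Å, and N4-C2 at the transition state of the amino member, 1.78 Å, is longer than N4-C7, 1.70 Å.

For the charges, by bond order is meant the Wiberg bond order in the IAO basis, by charge the IAO charge, at B3LYP-D3(BJ)/def2-SVP on the data set's geometries. On the nitrogen that bears the group, the charge on N4 at the transition state of the amino member, -0.17 e, is more positive than that at the transition state of the methyl member, -0.23 e. On its carbon neighbour, the charge on C2 at the transition state of the methyl member, 0.06 e, is more positive than that at the transition state of the amino member, 0.03 e. Away from nitrogen, the two members are about the same in the C7-C2 distance and the charge on C7, all at the transition state. For the product side, the reaction energy in electronic energy at B3LYP-D3/TZVP in the gas phase (between the molecules of the two sides, each as the data set optimised it on its own) for the methyl member, -24.0 kcal/mol, and that for the amino member, -24.9 kcal/mol, are about the same.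

Which distance at the transition state goes with the lower barrier?

In this pair the lower barrier in electronic energy at B3LYP-D3/TZVP in the gas phase goes with the longer N4-C2 distance at the transition state.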